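Bonds to track in `C[C:6]1([N+:8](=[O:9])[O-:5])CCCCC[CH2:4]1>>C[C:6]1=[CH:4]CCCCC1.[N:8](=[O:9])[OH:5]`: H4-O5 forms, H4-C4 breaks, C6-N8 breaks. As drawn, from left to right, this step is a five-centre loss of nitrous acid from a nitroalkane. Now the surroundings. C6 is a ring carbon that carries a methyl group and N8, the nitrogen of the nitro group. C4 is its ring neighbour, a methylene carbon that holds H4. O5 is the formally negative oxygen on N8, and O9 is the other one. The ring has seven members as drawn, and it stays a seven-membered ring in the product. C4-C6 rises to a double bond. H4 has to cross from C4 to O5, and the nitrogen has to leave C6.

Open questions for myself: how long are the three bonds at the saddle point, does one event carry all of them, and which atoms shift charge?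

Lengths come before anything else. The reactant has an H4-C4 distance of 1.10 Å at the reactant end of the path and a C6-N8 distance of 1.56 Å. At the saddle point the calculation has 1.30 Å for H4-O5 and 1.33 Å for H4-C4 and 2.35 Å for C6-N8 at the transition state. For the new oxygen-hydrogen bond, the optimised structure has an H4-O5 distance of 0.99 Å at the product end of the path.

The bond orders are of Wiberg's kind, in the IAO basis and the charges are IAO charges, at B3LYP-D3(BJ)/def2-SVP. How far has each bond come? H4-O5 has made 49% of its change in bond order at the transition state; H4-C4 has made 55% of its change in bond order; C6-N8 has made 79% of its change in bond order. At the transition state, H4-O5 is less advanced than C6-N8, and at the transition state, H4-C4 is less advanced than C6-N8. In bond orders, the bond order of C6-N8 at the transition state, 0.17, is smaller than that of H4-C4, 0.44. For the new double bond between C4 and C6, the saddle point has a bond order of 1.38 for C4-C6 at the transition state. Where does that put the saddle point overall? On average the three forming and breaking bonds stand at 61% of their change in bond order, and the saddle point is late.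

Does one event carry it all? Along the path the bonds change in one stage, and along the path H4-C4 and H4-O5 change together. The saddle point has a single imaginary frequency of 1230i cm-1. What stretches in that motion? H4-O5 makes up 50% of the stretching of the three forming and breaking bonds in the imaginary mode, H4-C4 makes up 50% of the stretching of the three forming and breaking bonds in the imaginary mode, and C6-N8 makes up 0% of the stretching of the three forming and breaking bonds in the imaginary mode.

Which atoms shift charge? N8 has a charge of 0.54 e on N8 at the reactant end of the path against a charge of 0.25 e on N8 at the transition state. H4 has a charge of 0.15 e on H4 at the reactant end of the path against a charge of 0.27 e on H4 at the transition state.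

How high is the climb? What follows is electronic energy at ωB97M-V/def2-TZVP on geometries from B3LYP-D3(BJ)/def2-SVP in the gas phase, with each barrier counted from the reactant at its lowest located minimum, wherever nothing else is named. The calculation gives a 43.1 kcal/mol barrier at ωB97M-V/def2-TZVP//B3LYP-D3(BJ)/def2-SVP in the gas phase, in electronic energy, above the reactant at its lowest located minimum. The step ends with a reaction energy of 20.5 kcal/mol at ωB97M-V/def2-TZVP//B3LYP-D3(BJ)/def2-SVP in the gas phase, in electronic energy, between the separate, relaxed molecules of the two sides.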